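A: The forecaster could see the structures, the bonds that change, the level, the medium and what was asked. It could see no number of the calculation.

B: What stood in front of it?

A: The drawing was `C/[N:9]=[CH:3]/[C:7](C=O)=[C:4](/C)[CH3:2]>>C[NH:9]/[CH:3]=[C:7](/C=O)[C:4](C)=[CH2:2]`.

A: As drawn, from left to right, this step is a [1,5] sigmatropic shift of hydrogen from a methyl group, cis to the imine carbon and facing the lone pair of nitrogen, to the nitrogen of a 1-azadiene, giving a dienamine.

B: Walk me along the atoms.

A: N9 carries a methyl group and is double-bonded to C3. C3 is joined to C7, which bears the aldehyde group, and C7 is double-bonded to C4. C4 carries two methyl groups, and C2 is the carbon of one of them. H2 starts on C2 and ends on N9, so H2-C2 breaks and H2-N9 forms. As drawn, C2-C4 rises to a double bond and C7-C3 rises to a double bond. C4-C7 drops to a single bond and C3-N9 drops to a single bond.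

B: What did the forecaster make of the climb?

A: The forecaster judged the bond from C2 to H2 to be strong and unpolarized. It reasoned that H2 would have to bend toward the lone pair region of N9. It expected the aldehyde group to moderate the barrier by making the framework more polarizable. It also thought that favorable thermodynamics should moderate the barrier.

B: And the two bonds to H2?

A: The forecaster expected H2-C2 to be stretched. It expected H2-N9 to be a bit longer than H2-C2, because a nitrogen-hydrogen bond should be short and H2 should still be closer to carbon.

B: What look did it give the whole arrangement?

A: The forecaster expected a downhill step and a hydrogen near the midpoint between C2 and N9, so it concluded that the transition state should be central.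

B: Now the calculation. What kind of point is the saddle?

A: The optimised structure has a single imaginary frequency of 1756i cm-1.

B: Take the bond that breaks.

A: The path opens with an H2-C2 distance of 1.10 Å at the reactant end of the path and arrives at an H2-C2 distance of 1.38 Å at the transition state. The forecast of 1.36 Å for H2-C2 turned out 0.02 Å too short, which counts as a hit.

B: The bond that forms?

A: The forming bond comes out as an H2-N9 distance of 1.35 Å. The forecast of 1.40 Å for H2-N9 turned out 0.05 Å too long, which counts as a hit. The path closes with an H2-N9 distance of 1.02 Å at the product end of the path.

B: On to the energies. How high is the climb, and does the medium move it?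

A: Here the level is ωB97M-V/def2-TZVP//B3LYP-D3(BJ)/def2-SVP in the gas phase, energies are told in enthalpy and a barrier is measured from the minimum at the reactant end of the path, save where something else is named. The medium comes in here: at B3LYP-D3(BJ)/def2-SVP, in electronic energy, the SMD (solvation model based on density) continuum model of acetonitrile in place of the gas phase moves the barrier, counted from the reactant at its lowest located minimum, by 0.1 kcal/mol: the two values count as about the same. The other solvent reads alike: at B3LYP-D3(BJ)/def2-SVP, in electronic energy, the SMD (solvation model based on density) continuum model of toluene in place of the gas phase moves the barrier, counted from the reactant at its lowest located minimum, by 0.1 kcal/mol: the two values count as about the same.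

B: And the height across the functionals?

A: One set of structures, the saddle point and the minima on both sides as optimised at B3LYP-D3(BJ)/def2-SVP, gives a barrier in enthalpy above the minimum at the reactant end of the path in the gas phase of 17.2 kcal/mol at B3LYP-D3(BJ)/def2-SVP, 20.4 kcal/mol at M06-2X/6-311+G(d,p), 20.6 kcal/mol at M06-2X/def2-TZVP, 20.0 kcal/mol at ωB97X-D/6-311+G(d,p) and 21.3 kcal/mol at ωB97M-V/def2-TZVP. The blind forecast of 31.0 kcal/mol for the barrier in enthalpy above the minimum at the reactant end of the path at ωB97M-V/def2-TZVP//B3LYP-D3(BJ)/def2-SVP in the gas phase turned out 9.7 kcal/mol too high.

B: What separates the two ends of the path?

A: The step comes with a reaction energy that comes to -1.3 kcal/mol in enthalpy between the minima at the two ends of the path at ωB97M-V/def2-TZVP//B3LYP-D3(BJ)/def2-SVP in the gas phase.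

B: Then the electrons. What do the bonds look like at the saddle?

A: For these, bond orders are Wiberg bond orders in the IAO basis and charges are IAO charges, at B3LYP-D3(BJ)/def2-SVP. The calculation sets H2-N9 with a bond order of 0.42 at the transition state beside H2-C2 with a bond order of 0.45. Along the chain stand C2-C4 with a bond order of 1.34 and C7-C3 with a bond order of 1.23. Beside them stand C4-C7 with a bond order of 1.36 and C3-N9 with a bond order of 1.64.

B: And the charges on the three atoms that handle the hydrogen?

A: For the hydrogen the path runs from H2 with a charge of 0.17 e at the reactant end of the path to H2 with a charge of 0.22 e at the transition state. For the carbon end it runs from C2 with a charge of -0.39 e at the reactant end of the path to C2 with a charge of -0.46 e at the transition state. For the nitrogen end it runs from N9 with a charge of -0.28 e at the reactant end of the path to N9 with a charge of -0.24 e at the transition state.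

B: How far has each bond come?

A: H2-N9 has made 48% of its change in bond order, and H2-C2 has made 52% of its change in bond order. The two forming and breaking bonds have made 50% of their change in bond order on average.

B: And the motion across the barrier?

A: H2-N9 makes up 52% of the stretching of the two forming and breaking bonds in the imaginary mode, and H2-C2 makes up 48% of the stretching of the two forming and breaking bonds in the imaginary mode. The calculation adds a synchronicity of 0.96 at the transition state. At the transition state, H2-C2 and H2-N9 are about equally far along, and the path runs in one stage. The blind forecast that the transition state would be central holds: this is a central transition state.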